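Which bonds have to be made and broken in `CN1[CH2:5][C:8](c2cccc([N+](=O)[O-])c2)=[C:9](C)[CH2:4]1>>Cn1[cH:5][c:8](-c2cccc([N+](=O)[O-])c2)[c:9](C)[cH:4]1.[H][H]`? Read the labels with me. H5-H4 forms, and the two bonds that supply its atoms, H5-C5 and C4-H4, break. Where do those two hydrogens sit? C4 and C5 are the two ring carbons joined to the nitrogen, each a methylene carbon on the left, and the nitrogen carries a methyl group. Between them lie C8 and C9, joined by the double bond of the drawing. C8 bears a phenyl ring with a nitro group at its meta position, and C9 bears a methyl group. Count the ring on the left: five atoms. In the drawing on the right, C5-C8 rises to a double bond, C9-C4 rises to a double bond, and C8-C9 drops to a single bond, while the dihydrogen leaves as a molecule of its own.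

The step drawn here, read from left to right, is a loss of dihydrogen from a five-membered ring (a 1,4-elimination across the ring).

The saddle point of this step and the minima on both sides were optimised at B3LYP-D3(BJ)/def2-SVP in gas phase, and every other level you meet here is a single point on those structures. So what is open? How high does the saddle point stand, how far does that number differ from level to level, and what does the reaction energy come to? For everything that comes now, barriers are counted from the reactant at its lowest located minimum; unless something else is named they are given in electronic energy, in the gas phase, at B3LYP-D3(BJ)/def2-SVP.

What happens to the barrier when you leave the geometry's own level? Begin with the first single point. Set against B3LYP-D3(BJ)/def2-SVP, B3LYP/6-31G(d)//B3LYP-D3(BJ)/def2-SVP raises the barrier, counted from the reactant at its lowest located minimum, by 4.3 kcal/mol, both in electronic energy in the gas phase. For the second single point, set against B3LYP-D3(BJ)/def2-SVP, M06-2X/def2-TZVP//B3LYP-D3(BJ)/def2-SVP raises the barrier, counted from the reactant at its lowest located minimum, by 3.4 kcal/mol, both in electronic energy in the gas phase. For the third, set against B3LYP-D3(BJ)/def2-SVP, ωB97X-D/def2-TZVP//B3LYP-D3(BJ)/def2-SVP raises the barrier, counted from the reactant at its lowest located minimum, by 3.8 kcal/mol, both in electronic energy in the gas phase.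

How high, then, are the barriers themselves? Keeping the structures of the saddle point and of the minima on both sides as B3LYP-D3(BJ)/def2-SVP gave them, the barrier in electronic energy above the reactant at its lowest located minimum in the gas phase is 45.5 kcal/mol at B3LYP-D3(BJ)/def2-SVP, 49.8 kcal/mol at B3LYP/6-31G(d), 48.9 kcal/mol at M06-2X/def2-TZVP and 49.3 kcal/mol at ωB97X-D/def2-TZVP.

Now take the two sides as separate molecules. What does the reaction energy come to, level by level? Starting from the geometry's own level, you have a reaction energy in electronic energy between the separate, relaxed molecules of the two sides at B3LYP-D3(BJ)/def2-SVP in the gas phase that comes to 5.4 kcal/mol. Next stands a reaction energy in electronic energy between the separate, relaxed molecules of the two sides at B3LYP/6-31G(d)//B3LYP-D3(BJ)/def2-SVP in the gas phase that comes to 5.3 kcal/mol. Then comes a reaction energy in electronic energy between the separate, relaxed molecules of the two sides at M06-2X/def2-TZVP//B3LYP-D3(BJ)/def2-SVP in the gas phase that comes to 5.3 kcal/mol. Last stands a reaction energy in electronic energy between the separate, relaxed molecules of the two sides at ωB97X-D/def2-TZVP//B3LYP-D3(BJ)/def2-SVP in the gas phase that comes to 7.7 kcal/mol.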